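`O[CH:3]=[CH2:2].[H]/[N:8]=[N:1]/[C-:5]=[NH2+]`

Let us draw the ring in which the bonds change: at the saddle point the reacting atoms C3, C2, N8, N1 and C5 form a ring of five atoms. We take the whole step as `O[CH:3]=[CH2:2].[H]/[N:8]=[N:1]/[C-:5]=[NH2+]>>N[C:5]1=[N:1][NH:8][CH2:2][CH:3]1O`. One partner is `O[CH:3]=[CH2:2]`, an alkene that carries a hydroxyl group on C3 and ends in the methylene carbon C2. The other is `[H]/[N:8]=[N:1]/[C-:5]=[NH2+]`, a chain in which N8 bears a hydrogen, N1 is drawn doubly bonded to it, and C5 carries the formal negative charge next to a positively charged nitrogen.

What has to happen is read from the drawings. C3-C5 forms and C2-N8 forms, which makes two new bonds. In the same step C3-C2 drops to a single bond, and N8-N1 drops to a single bond, as does the bond from C5 to the nitrogen that carried the positive charge. The product `N[C:5]1=[N:1][NH:8][CH2:2][CH:3]1O` then holds an amino group on C5, a double bond from C5 to N1, and the hydroxyl group still on C3.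

Now we need an energy, and a convention comes with it: unless something else is named, an energy here is an electronic energy at B3LYP-D3(BJ)/def2-SVP in the gas phase, and a barrier is counted from the separated molecules. The saddle point and the minima on both sides are optimised at B3LYP-D3(BJ)/def2-SVP, and every other level is a single point on those structures.

How high is the climb at the geometry's own level? We find a 4.4 kcal/mol barrier in electronic energy above the separated molecules at B3LYP-D3(BJ)/def2-SVP in the gas phase. What becomes of it when we go through the other levels by name, one after another? With the dispersion term left out, the calculation gives a 9.8 kcal/mol barrier in electronic energy above the separated molecules at B3LYP/def2-SVP//B3LYP-D3(BJ)/def2-SVP in the gas phase. Next on the board we write an 8.0 kcal/mol barrier in electronic energy above the separated molecules at M06-2X/def2-TZVP//B3LYP-D3(BJ)/def2-SVP in the gas phase. The remaining level yields a 6.9 kcal/mol barrier in electronic energy above the separated molecules at ωB97M-V/def2-TZVP//B3LYP-D3(BJ)/def2-SVP in the gas phase.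

Only now do we set each of these against the geometry's own level, in the same order. How much does the dispersion term do by itself? Computed for this saddle point, at B3LYP-D3(BJ)/def2-SVP, in electronic energy, the D3(BJ) dispersion term lowers the barrier, counted from the separated molecules, by 5.4 kcal/mol. Then, in electronic energy in the gas phase, the change from B3LYP-D3(BJ)/def2-SVP to M06-2X/def2-TZVP//B3LYP-D3(BJ)/def2-SVP raises the barrier, counted from the separated molecules, by 3.6 kcal/mol. And for the one that is left, in electronic energy in the gas phase, the change from B3LYP-D3(BJ)/def2-SVP to ωB97M-V/def2-TZVP//B3LYP-D3(BJ)/def2-SVP raises the barrier, counted from the separated molecules, by 2.5 kcal/mol.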